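Student: Which number is "the barrier" of this step, when one saddle point comes with several?

Tutor: Begin with the structures: `C1c2c(cc([N+](=O)[O-])s2)[C@H](C[N:7]1C)c1ccc(cc1)Cl.[CH3:8][Cl:1]>>c1c2c(sc1[N+](=O)[O-])C[N+:7](C)([CH3:8])C[C@@H]2c1ccc(Cl)cc1.[Cl-:1]`. N7 carries a methyl group and two ring methylene groups; one methylene stands on the thiophene ring, which also bears the nitro group, and the other stands on the ring carbon that holds the chlorophenyl group. C8 carries three hydrogens and Cl1. In the product N7-C8 is a new bond, C8-Cl1 is lost, N7 bears a positive formal charge and Cl1 is a chloride ion. The drawing shows an SN2 attack on an alkyl halide by a tertiary amine.

Between these two sides stands the saddle point. How high is it, in which kind of energy, and counted from where?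

Let us fix a setting: counting starts at the separate molecules, with gas-phase electronic energy, if nothing else is said. The neural network potential OrbMol v2 produced both energies and geometries. In that setting the saddle point has a barrier that comes to 29.7 kcal/mol in electronic energy above the separate molecules. One starting conformer stands behind the barrier.

Other numbers belong to the same saddle point, so take the kind of energy next. What does free energy give? The treatment after Grimme places the entropy of each vibration between that of a harmonic oscillator and that of a free rotor, the softer vibrations closer to the rotor, while zero-point energy and enthalpy stay harmonic. In free energy the saddle point has a barrier that comes to 42.3 kcal/mol in free energy (Grimme's treatment of low modes, at 298 K and 1 atm) above the isolated molecules. In free energy, the barrier counted from the isolated molecules lies 12.6 kcal/mol higher than in electronic energy.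

And the zero? Two partners offer two of them: the separate molecules, used so far, and the pair that they form. In electronic energy the saddle point has a barrier that comes to 31.6 kcal/mol in electronic energy above the complex of both partners. The electronic barrier is 1.9 kcal/mol higher from the partners' complex than from the separate molecules. In free energy the same saddle point has a barrier that comes to 34.9 kcal/mol in free energy above the partners' complex. The potential approximates ωB97M-V/def2-TZVPD.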